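Groups at the reacting atoms come first: boron and nitrogen are bonded to each other, each with three hydrogens, and the carbonyl carbon carries a pentafluorophenyl ring on one side and a difluoromethyl group on the other: `[BH3-:6][NH3+:4].Fc1c(F)c(F)c([C:7](C(F)F)=[O:8])c(F)c1F>>[BH2:6][NH2:4].Fc1c(F)c(F)c([C@H:7](C(F)F)[OH:8])c(F)c1F`.

The step drawn here, read from left to right, is a transfer of two hydrogens from an amine borane to a carbonyl group.

Left side. `[BH3-:6][NH3+:4]` is ammonia borane: H6 and two further hydrogens sit on B6, H4 and two further hydrogens sit on N4, and the drawing gives B6 a formal negative charge and N4 a formal positive charge. `[O:8]=[C:7](c1c(F)c(F)c(F)c(F)c1F)C(F)F` is a ketone, with C7 as its carbonyl carbon and O8 as its oxygen. C7 has three neighbours here, and O8 has one.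

Right side. `[BH2:6][NH2:4]` is aminoborane, and its drawing has no formal charge on B6 or N4. Each of those two atoms has three neighbours now, where the left side gave each of them four. `[OH:8][C@H:7](c1c(F)c(F)c(F)c(F)c1F)C(F)F` is an alcohol, with O8 as its hydroxyl oxygen.

New on the product side are H6-C7 and H4-O8. Gone are B6-H6 and H4-N4. H6 passes from B6 to C7, and H4 passes from N4 to O8. Both hydrogens start on adjacent atoms and end on adjacent atoms. C7-O8 drops to a single bond. C7 now has four different substituents: the former H6, O8, the ring and the difluoromethyl group. The alcohol is drawn as one stereoisomer, with the configuration at C7 specified. O8 now has two neighbours, C7 and the former H4.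

A reaction energy is the difference between the separate, relaxed molecules of the two sides; the comparison is of electronic energies in the gas phase; one set of geometries, optimised at B3LYP-D3(BJ)/def2-SVP, serves both levels.

For this step the calculation gives a reaction energy of -34.3 kcal/mol at M06-2X/def2-TZVP and of -32.0 kcal/mol at ωB97M-V/def2-TZVP; that is a shift of +2.3 kcal/mol.

Over 296 counted steps of this class, the median shift is +2.3 kcal/mol, with eight of ten between +2.0 kcal/mol and +2.7 kcal/mol; among those counted, this step lies inside that span.

For a further step in this class, the estimate of the reaction energy at ωB97M-V/def2-TZVP is the value at M06-2X/def2-TZVP plus 2.3 kcal/mol, give or take 0.4 kcal/mol, that span's farthest reach from its median; it is the shift's spread that the margin measures: how near either level comes to the true value is another matter.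

Worked on this step, -34.3 kcal/mol plus 2.3 kcal/mol makes -32.0 kcal/mol: the value at ωB97M-V/def2-TZVP, to the tenth.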